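`c1cc([C:7]#[N+:8][S-:5])ccc1C1CC1.C[CH:2]=[CH2:6]`

C7 carries an aryl ring with a cyclopropyl group at its far end. C7 is triple-bonded to N8, and N8 is bonded to S5. S5 bears a formal negative charge and N8 a formal positive one. On the other molecule, C2 carries a methyl group and C6 is a methylene end.

The reaction as drawn is `c1cc([C:7]#[N+:8][S-:5])ccc1C1CC1.C[CH:2]=[CH2:6]>>C[C@@H:2]1[C:7](c2ccc(C3CC3)cc2)=[N:8][S:5][CH2:6]1`.

The step drawn here, read from left to right, is a 1,3-dipolar cycloaddition of a nitrile sulfide to an alkene.

The new bonds are C7-C2 and S5-C6. C7-N8 is drawn triple on the left and double on the right. C2-C6 drops to a single bond. The product is a five-membered ring.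

How high is the saddle point? The forecaster thought the aryl ring on C7 would stabilize the dipole and slow the addition. The forecaster expected the methyl group on C2 to help the dipole interact with the alkene. The forecaster reasoned that this methyl group would also push the barrier up on meeting the aryl-bearing C7. The forecaster reasoned that two pi bonds and a charge-separated dipole would give way to two new sigma bonds and a neutral ring, so the step should release much energy. The forecaster thought the carbon-sulfur bond would limit that release.

Now I want a number. The level is ωB97M-V/def2-TZVP//B3LYP-D3(BJ)/def2-SVP in the gas phase and the energies are given in electronic energy, unless something else is named; a barrier is counted from the separated molecules.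

The calculation gives an 11.0 kcal/mol barrier in electronic energy above the separated molecules at ωB97M-V/def2-TZVP//B3LYP-D3(BJ)/def2-SVP in the gas phase.

The blind forecast of 13.0 kcal/mol for the barrier in electronic energy above the separated molecules at ωB97M-V/def2-TZVP//B3LYP-D3(BJ)/def2-SVP in the gas phase lies 2.0 kcal/mol over the calculated value and counts as a hit.

I commit to that value and walk through the kinds of energy. Next comes a 12.0 kcal/mol barrier in electronic energy with zero-point energy above the separated molecules at ωB97M-V/def2-TZVP//B3LYP-D3(BJ)/def2-SVP in the gas phase.

Then I have an 11.5 kcal/mol barrier in enthalpy above the separated molecules at ωB97M-V/def2-TZVP//B3LYP-D3(BJ)/def2-SVP in the gas phase.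

Going from electronic energy to enthalpy at B3LYP-D3(BJ)/def2-SVP in the gas phase moves the barrier, counted from the separated molecules, by 0.5 kcal/mol, which counts as about the same.

The step up to free energy brings a 24.3 kcal/mol barrier in free energy (harmonic, 1 atm) above the separated molecules at ωB97M-V/def2-TZVP//B3LYP-D3(BJ)/def2-SVP in the gas phase.

Going from electronic energy to free energy (harmonic, 1 atm) at B3LYP-D3(BJ)/def2-SVP in the gas phase raises the barrier, counted from the separated molecules, by 13.3 kcal/mol.

Treating the low modes separately, I get a 24.8 kcal/mol barrier in free energy (low modes after Grimme, 1 atm) above the separated molecules at ωB97M-V/def2-TZVP//B3LYP-D3(BJ)/def2-SVP in the gas phase.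

The standard state of a free energy for dissolved molecules is the fixed concentration, or for a gas the fixed pressure, at which each species is taken to stand.

Changing that reference brings a 22.4 kcal/mol barrier in free energy (harmonic, 1 M) above the separated molecules at ωB97M-V/def2-TZVP//B3LYP-D3(BJ)/def2-SVP in the gas phase.

With the low modes treated separately again, I reach a 22.9 kcal/mol barrier in free energy (low modes after Grimme, 1 M) above the separated molecules at ωB97M-V/def2-TZVP//B3LYP-D3(BJ)/def2-SVP in the gas phase.

Now I keep the geometries and change the method. On the geometries optimised at B3LYP-D3(BJ)/def2-SVP, the saddle point's and those of the minima on both sides, the barrier in electronic energy above the separated molecules in the gas phase comes to 6.6 kcal/mol at B3LYP-D3(BJ)/def2-SVP, 15.3 kcal/mol at B3LYP/6-31G(d), 11.8 kcal/mol at ωB97X-D/6-311+G(d,p) and 11.0 kcal/mol at ωB97M-V/def2-TZVP.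

Going from B3LYP-D3(BJ)/def2-SVP to B3LYP/6-31G(d)//B3LYP-D3(BJ)/def2-SVP, in electronic energy in the gas phase, raises the barrier, counted from the separated molecules, by 8.6 kcal/mol.

Going from B3LYP-D3(BJ)/def2-SVP to ωB97X-D/6-311+G(d,p)//B3LYP-D3(BJ)/def2-SVP, in electronic energy in the gas phase, raises the barrier, counted from the separated molecules, by 5.2 kcal/mol.

Last, I put a continuum around the molecules. Going from the gas phase to a conductor-like polarizable continuum model of acetonitrile at B3LYP-D3(BJ)/def2-SVP, in electronic energy, raises the barrier, counted from the separated molecules, by 2.5 kcal/mol, and going from the gas phase to the SMD (solvation model based on density) continuum model of acetonitrile at B3LYP-D3(BJ)/def2-SVP, in electronic energy, raises the barrier, counted from the separated molecules, by 2.8 kcal/mol.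

Going from the gas phase to a conductor-like polarizable continuum model of toluene at B3LYP-D3(BJ)/def2-SVP, in electronic energy, raises the barrier, counted from the separated molecules, by 1.3 kcal/mol, and going from the gas phase to the SMD (solvation model based on density) continuum model of toluene at B3LYP-D3(BJ)/def2-SVP, in electronic energy, raises the barrier, counted from the separated molecules, by 2.3 kcal/mol.

Where does the step lead? The step has a reaction energy in electronic energy between the minima at the two ends of the path at ωB97M-V/def2-TZVP//B3LYP-D3(BJ)/def2-SVP in the gas phase that comes to -45.5 kcal/mol.

It also has a reaction energy in electronic energy between the minima at the two ends of the path at B3LYP-D3(BJ)/def2-SVP in the gas phase that comes to -36.0 kcal/mol.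

I also note a reaction energy in electronic energy between the separate, relaxed molecules of the two sides at ωB97M-V/def2-TZVP//B3LYP-D3(BJ)/def2-SVP in the gas phase that comes to -51.0 kcal/mol.

The blind forecast of -44.0 kcal/mol for the reaction energy in electronic energy between the separate, relaxed molecules of the two sides at ωB97M-V/def2-TZVP//B3LYP-D3(BJ)/def2-SVP in the gas phase lies 7.0 kcal/mol over the calculated value.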